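In `CC(C)(C)[N:7]=[N+:1]=[N-:4].c1coc([C:5]#[CH:9])n1>>CC(C)(C)[n:7]1[n:1][n:4][c:5](-c2ncco2)[cH:9]1`, the nitrogen N7 at one end of the azide chain carries a tert-butyl group, and N4 at the other end carries no substituent. On the alkyne, C5 carries an oxazole ring, attached through the ring carbon between oxygen and nitrogen, and C9 carries a hydrogen atom. The central nitrogen N1 bears the formal positive charge and N4 the formal negative charge. The step drawn here, read from left to right, is a 1,3-dipolar cycloaddition of an azide to an alkyne. Two bonds form, N7-C9 and N4-C5, so the tert-butyl group and the oxazole ring end up on a new triazole ring, on N7 and C5, with the hydrogen on C9 between them. C9-C5, drawn triple in the alkyne, is a ring bond in the product, and the product carries no formal charge.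

The saddle point and the minima on both sides were optimised at B3LYP-D3(BJ)/def2-SVP, and at that saddle point the reacting atoms N7, N1, N4, C5 and C9 form a ring of five atoms. Every other level here is a single point on those geometries. What does each of these levels do to the barrier when it replaces the level of the geometry? And what height does the barrier have at each level? For the energies, what follows is electronic energy at B3LYP-D3(BJ)/def2-SVP in the gas phase, with each barrier counted from the separated molecules, wherever nothing else is named.

Take first the level that shares its basis set with the level of the geometry. With B3LYP-D3(BJ)/def2-SVP as the reference, ωB97X-D/def2-SVP//B3LYP-D3(BJ)/def2-SVP gives a barrier, counted from the separated molecules, that is 3.3 kcal/mol higher, in electronic energy in the gas phase. The next two levels stay with the functional of that single point and take other basis sets. With B3LYP-D3(BJ)/def2-SVP as the reference, ωB97X-D/6-311+G(d,p)//B3LYP-D3(BJ)/def2-SVP gives a barrier, counted from the separated molecules, that is 5.1 kcal/mol higher, in electronic energy in the gas phase. With B3LYP-D3(BJ)/def2-SVP as the reference, ωB97X-D/def2-TZVP//B3LYP-D3(BJ)/def2-SVP gives a barrier, counted from the separated molecules, that is 7.2 kcal/mol higher, in electronic energy in the gas phase. The last level takes another functional, with a basis set already met. With B3LYP-D3(BJ)/def2-SVP as the reference, M06-2X/6-311+G(d,p)//B3LYP-D3(BJ)/def2-SVP gives a barrier, counted from the separated molecules, that is 4.8 kcal/mol higher, in electronic energy in the gas phase.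

Now the barriers themselves, in the same order. The reference value is a barrier that comes to 13.8 kcal/mol above the separated molecules, in electronic energy at B3LYP-D3(BJ)/def2-SVP in the gas phase. The first single point gives a barrier that comes to 17.1 kcal/mol above the separated molecules, in electronic energy at ωB97X-D/def2-SVP//B3LYP-D3(BJ)/def2-SVP in the gas phase. Next comes a barrier that comes to 18.9 kcal/mol above the separated molecules, in electronic energy at ωB97X-D/6-311+G(d,p)//B3LYP-D3(BJ)/def2-SVP in the gas phase. The third single point gives a barrier that comes to 21.0 kcal/mol above the separated molecules, in electronic energy at ωB97X-D/def2-TZVP//B3LYP-D3(BJ)/def2-SVP in the gas phase. The last one gives a barrier that comes to 18.6 kcal/mol above the separated molecules, in electronic energy at M06-2X/6-311+G(d,p)//B3LYP-D3(BJ)/def2-SVP in the gas phase.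

What energy separates the two ends of the step, the azide with the alkyne on one side and the triazole on the other? The level of the geometry assigns the step a -77.4 kcal/mol reaction energy between the separate, relaxed molecules of the two sides, in electronic energy at B3LYP-D3(BJ)/def2-SVP in the gas phase. The first single point gives a -85.2 kcal/mol reaction energy between the separate, relaxed molecules of the two sides, in electronic energy at ωB97X-D/def2-SVP//B3LYP-D3(BJ)/def2-SVP in the gas phase. Next comes a -79.2 kcal/mol reaction energy between the separate, relaxed molecules of the two sides, in electronic energy at ωB97X-D/6-311+G(d,p)//B3LYP-D3(BJ)/def2-SVP in the gas phase. The third single point gives a -77.3 kcal/mol reaction energy between the separate, relaxed molecules of the two sides, in electronic energy at ωB97X-D/def2-TZVP//B3LYP-D3(BJ)/def2-SVP in the gas phase. The last one gives a -77.8 kcal/mol reaction energy between the separate, relaxed molecules of the two sides, in electronic energy at M06-2X/6-311+G(d,p)//B3LYP-D3(BJ)/def2-SVP in the gas phase.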